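`C[C:10]1=[C:9](c2ccccc2)[C@:7]2(Cl)[C:1](=O)[O:3][C@H:4]1[CH:2]=[CH:8]2>>O=[C:1]=[O:3].C[c:10]1[cH:4][cH:2][cH:8][c:7](Cl)[c:9]1-c1ccccc1`

`C[C:10]1=[C:9](C(F)(F)F)[C@@:7]2(Cl)[C:1](=O)[O:3][C@@H:4]1[CH:2]=[CH:8]2>>O=[C:1]=[O:3].C[c:10]1[cH:4][cH:2][cH:8][c:7](Cl)[c:9]1C(F)(F)F`

Taken from left to right as drawn, each of the two reactions is a retro-Diels-Alder loss of carbon dioxide from the bicyclic adduct of a 2-pyrone and an alkyne.

The single change between the two structures is the group on C9: a phenyl group in the phenyl member, a trifluoromethyl group in the trifluoromethyl member. The left-hand side of each reaction is one bicyclic molecule. Its bridgehead atoms are C7, which bears chlorine, and C4, which bears hydrogen. Three bridges of two atoms join them: C1 and O3, with C1 a carbonyl carbon; C9 and C10, joined by a double bond, with a methyl group on C10; and C8 and C2, joined by a double bond. The right-hand side of each reaction is two molecules: carbon dioxide, made up of C1, O3 and the carbonyl oxygen, and a substituted benzene. Two bonds of the left-hand side are gone on the right: C7-C1 breaks and C4-O3 breaks. O3-C1 rises to a double bond. The atoms C7, C9, C10, C4, C2 and C8 now form the benzene ring, whose six ring bonds are drawn aromatic, in place of the drawn single and double bonds between these atoms. Neither breaking bond ends on C9, which is bonded directly to C7, one end of C7-C1. On the right-hand side the varied group stands on the ring at C9, between C7 with its chlorine and C10 with its methyl group.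

Which member has the lower, that is the more negative, reaction energy is said only for differences above 1.0 kcal/mol; either member's reaction energy is a difference between the separate, relaxed molecules of the two sides: right-hand side less left-hand side; the same structures, optimised at B3LYP-D3(BJ)/def2-SVP, are used for both kinds of energy, and the harmonic frequencies come from that level; neither the level nor the medium changes: each number is a reaction energy at B3LYP-D3(BJ)/def2-SVP in the gas phase; free energy is meant at 298.15 K, with each molecule as an ideal gas at 1 atm; where one molecule becomes two, vibration is traded for the free motion of a further molecule, and the entropy so gained puts the reaction energy in free energy below the electronic one. For the reaction energy in electronic energy the calculation returns -48.5 kcal/mol for the phenyl member and -48.5 kcal/mol for the trifluoromethyl member, one and the same value to the tenth: no lower member is named. In free energy the reaction energy of the phenyl member is -63.0 kcal/mol and that of the trifluoromethyl member -61.5 kcal/mol: a difference of 1.5 kcal/mol, and the phenyl member lies lower. Run the trifluoromethyl member's reaction forwards and the phenyl member's backwards, on paper: the energy of that exchange is the trifluoromethyl member's reaction energy less the phenyl member's. The phenyl member's reaction energy shifts by -14.5 kcal/mol between electronic energy and free energy; the trifluoromethyl member's shifts by -13.0 kcal/mol: the difference goes from 0.0 kcal/mol to +1.5 kcal/mol, a change of 1.5 kcal/mol. For this class the count runs over 326 pairs, which draw on 245 reactions: this change of the kind of energy shifts a reaction energy by 13.4 kcal/mol and the difference within a pair by 0.4 kcal/mol, median sizes; in eight pairs out of ten the difference changes by at most 0.8 kcal/mol; ranking is possible in electronic energy for 247 pairs: in free energy the ranking comes out the same in 213, opposite in none, too close to call in 34; this pair is one of the pairs counted for the class. For one more pair from the class, the difference in electronic energy serves as the estimate in free energy, to within 0.8 kcal/mol eight times out of ten; of the 247 ranked pairs the ranking survives in 213; a difference changes by 0.4 kcal/mol in the median, a reaction energy on its own shifts by 13.4 kcal/mol: at least twice as much; whether the harmonic treatment is right in itself, these counts do not say. The rule, applied to this pair, misses by 1.5 kcal/mol, outside the 0.8 kcal/mol allowed; and a ranking is possible in free energy (the phenyl member lower) but not in electronic energy.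

How often such an estimate holds was counted on some computed cases of the class; for further cases it may hold less often.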